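The forecaster thought first of a loss of dihydrogen from a single carbon. The reactant `C/C(=N\O)[C@H]1[CH2:9][O:1]1` is a three-membered ring of two carbons and one oxygen, with an oxime-bearing side chain on one ring carbon and two hydrogens, H9a and H9b, on the other, C9. In the labelled reaction `C/C(=N\O)[C@@H]1[O:1][CH2:9]1>>C/C(=N\O)[C@@H]1[O+:1]=[C-:9]1.[H][H]` both hydrogens leave C9. C9-H9b breaks, C9-H9a breaks, and H9b-H9a forms as the new bond of the dihydrogen molecule `[H][H]`. What remains is `C/C(=N\O)[C@H]1[C-:9]=[O+:1]1`, in which C9 carries no hydrogen and is drawn with a negative formal charge next to a positively charged O1. The three reacting atoms C9, H9a and H9b form a ring of three atoms at the transition state.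

The forecaster reasoned that the ring oxygen would give the only real help, by lending a lone pair to the divalent carbon. It reasoned that the side chain would be too remote to count. The barrier was expected to be costly, since the forecaster argued that two carbon-hydrogen bonds are given up while a single hydrogen-hydrogen bond is won. The forecaster held that the two hydrogens would have to be brought from their geminal separation to bonding distance, and that the divalent carbon left in the small ring would itself lie high in energy. From such a costly product the forecaster inferred that the transition state should be late. The two hydrogens were therefore expected to stand close to the distance of bound dihydrogen at the saddle point. The forecaster pictured C9-H9a as a bond that would already be stretched a good way from its starting length.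

The geometry comes next. The calculation starts from a C9-H9b distance of 1.10 Å at the reactant end of the path and a C9-H9a distance of 1.10 Å. At the saddle point it gives 1.05 Å for H9b-H9a and 1.69 Å for C9-H9b and 1.18 Å for C9-H9a at the transition state, and the finished dihydrogen molecule shows an H9b-H9a distance of 0.76 Å at the product end of the path. The two bonds from C9 to hydrogen can be set side by side: C9-H9a at the transition state, 1.18 Å, is shorter than C9-H9b, 1.69 Å. The saddle point has a single imaginary frequency of 1212i cm-1, and in that motion H9b-H9a makes up 57% of the stretching of the three forming and breaking bonds in the imaginary mode.

How far have the bonds changed in electronic terms? For what follows, by bond order is meant the Wiberg bond order in the IAO basis, by charge the IAO charge, at B3LYP-D3(BJ)/def2-SVP. According to the calculation, the bond order of C9-H9a at the transition state, 0.68, is larger than that of C9-H9b, 0.61, and the new bond shows a bond order of 0.25 for H9b-H9a at the transition state. The bond to the ring oxygen has a bond order of 1.16 for C9-O1. The calculation finds that the three forming and breaking bonds have made 30% of their change in bond order on average. As for the course of the reaction, the path runs in one stage.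

The charges on the two hydrogens can be followed as well. At the start the calculation puts 0.13 e on H9b at the reactant end of the path and 0.14 e on H9a. At the saddle point it puts -0.06 e on H9b at the transition state and 0.20 e on H9a.

The energies remain. Throughout, the level is M06-2X/def2-TZVP//B3LYP-D3(BJ)/def2-SVP in the gas phase and the energies are given in electronic energy, unless something else is named; a barrier is counted from the minimum at the reactant end of the path. The calculation gives a 99.6 kcal/mol barrier in electronic energy above the minimum at the reactant end of the path at M06-2X/def2-TZVP//B3LYP-D3(BJ)/def2-SVP in the gas phase. The choice of functional can be checked on one geometry: the same saddle point gives a barrier in electronic energy above the minimum at the reactant end of the path in the gas phase of 92.7 kcal/mol at B3LYP-D3(BJ)/def2-SVP, 96.4 kcal/mol at ωB97M-V/def2-TZVP and 99.6 kcal/mol at M06-2X/def2-TZVP. For the whole step the calculation gives a reaction energy of 70.1 kcal/mol in electronic energy between the minima at the two ends of the path at M06-2X/def2-TZVP//B3LYP-D3(BJ)/def2-SVP in the gas phase.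

The verdicts can now be taken item by item. On the height of the climb, the blind forecast of 92.0 kcal/mol for the barrier in electronic energy above the minimum at the reactant end of the path at M06-2X/def2-TZVP//B3LYP-D3(BJ)/def2-SVP in the gas phase came out 7.6 kcal/mol too low. On the new bond between the hydrogens, the blind forecast of 0.98 Å for H9b-H9a at the transition state came out 0.07 Å too short, which counts as a hit. On the bond from C9 to H9a, the forecast of 1.55 Å for C9-H9a came out 0.37 Å too long. On the place of the saddle point along the path, the blind forecast that the transition state would be late does not hold: this is an early transition state.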